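`C/[N:2]=[CH:7]/C.[H]/N=[CH:6]/[NH2:8]`

Four atoms make up the ring in which everything happens: C6, C7, N2 and N8. Two of them, N2 and C7, are the doubly bonded pair of the imine `C/[N:2]=[CH:7]/C`, where N2 carries a methyl group and C7 carries a methyl group and a hydrogen. The other two, C6 and N8, are singly bonded neighbours in the amidine `[H]/N=[CH:6]/[NH2:8]`, where N8 is the amino nitrogen and C6 also holds the imino group.

The product is `[H]/N=[CH:6]/[CH:7](C)[N:2](C)[NH2:8]`. Reading it against the starting structures gives the list of changes. C7-C6 forms. N2-N8 forms as well, and it joins the two nitrogen atoms. N8-C6 breaks, so the amino group leaves its carbon and ends on N2. C7-N2 drops to a single bond. The whole reaction is `C/[N:2]=[CH:7]/C.[H]/N=[CH:6]/[NH2:8]>>[H]/N=[CH:6]/[CH:7](C)[N:2](C)[NH2:8]`.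

Three things are open. Do the two new bonds and the broken one change as one event, or one after the other? Where on the path does the transition state lie? How high is it?

A common footing comes before any value: what follows is electronic energy at B3LYP-D3(BJ)/def2-SVP in the gas phase wherever nothing else is named, with each barrier counted from the complex of the two partners, and the bond orders are of Wiberg's kind, in the IAO basis.

The place to look next is the middle of the path, with an eye on the amino nitrogen N8, which is bound to C6 in the reactant and to N2 in the product. The calculation finds that 51% into the stretch of the path in which the bonds change, the electronic energy at B3LYP-D3(BJ)/def2-SVP in the gas phase stands at 89.1 kcal/mol above the complex of the two partners; C7-C6 is 1.72 Å long (bond order 0.68), N2-N8 is 1.86 Å long (0.51), N8-C6 is 1.50 Å long (0.89).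

What is the sequence of the bond changes? Along the path C7-C6 changes before N8-C6. For the nitrogen-nitrogen bond, along the path N8-C6 lags behind N2-N8.

Where is the top of the profile? In the computed profile the transition state comes at 55% of the stretch of the path in which the bonds change.

How high is that top? The four-membered arrangement of reacting atoms costs a barrier of 90.0 kcal/mol in electronic energy above the complex of the two partners at B3LYP-D3(BJ)/def2-SVP in the gas phase. A single-point energy on the same geometry yields a barrier of 90.6 kcal/mol in electronic energy above the complex of the two partners at ωB97M-V/def2-TZVP//B3LYP-D3(BJ)/def2-SVP in the gas phase.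

What remains is the product end of the path. There the thing to inspect is the old link between N8 and C6, beside the two bonds that hold the product's chain. The computed path shows that 99% into the stretch of the path in which the bonds change, the electronic energy at B3LYP-D3(BJ)/def2-SVP in the gas phase stands at 47.1 kcal/mol above the complex of the two partners; C7-C6 is 1.55 Å long (bond order 0.96), N2-N8 is 1.45 Å long (0.99), N8-C6 is 2.11 Å long (0.14).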